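The forecaster saw the two drawn structures, the bonds that change, the level of theory and the medium; it saw no number of the calculation. The reactant `C=[CH:2][CH:7]([OH:9])C(C)[C:4](=[O:5])O` carries a vinyl group and a hydroxyl group on C7, and a methyl-bearing carbon joins C7 to the carboxyl carbon C4. In the product `C=[CH:2][C:4](O)([OH:5])C(C)[CH:7]=[O:9]` the vinyl carbon C2 stands on C4. Read from the drawings, C7-C2 breaks and C4-C2 forms, O9-H9 breaks and O5-H9 forms. C7-O9 rises to a double bond, and C4-O5 drops to a single bond. The reacting atoms are C2, C7, O9, H9, O5 and C4.

The forecaster reasoned that a carbon migration with no charged centre to push it would demand heavy distortion. It reasoned that the old carbon-carbon bond would have to be partly given up while the new one was still unmade, so the barrier should lie above that of a plain hydrogen shift. The forecaster judged the product to be the less stable side, and it inferred that the transition state should therefore come late. The breaking bond from C7 to C2 was expected to be well stretched there. The hydrogen was expected to sit close to O5, with its transfer almost done.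

Geometry comes before energy. The path was followed from the saddle point to both ends, and the path runs in one stage. The saddle point itself has a single imaginary frequency of 860i cm-1. In the reactant the calculation has C7-C2 measuring 1.51 Å at the reactant end of the path, and the optimised saddle point has C7-C2 measuring 1.95 Å at the transition state. On this carbon-carbon distance, the forecast of 2.15 Å for C7-C2 was 0.20 Å too long. The partner bond appears as C4-C2 measuring 2.01 Å, against C4-C2 measuring 1.52 Å at the product end of the path.

The hydrogen is next. Its old bond is found as O9-H9 measuring 1.40 Å at the transition state, and its new bond as O5-H9 measuring 1.09 Å. The forecast of 1.15 Å for O5-H9 was 0.06 Å too long, which counts as a hit. The imaginary mode can be divided among the four bonds: O9-H9 makes up 53% of the stretching of the four forming and breaking bonds in the imaginary mode, and O5-H9 makes up 27% of the stretching of the four forming and breaking bonds in the imaginary mode.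

How far has each bond come at the saddle point? A convention is needed here: the charges are IAO charges and the bond orders are of Wiberg's kind, in the IAO basis, at B3LYP-D3(BJ)/def2-SVP. For the two bonds to hydrogen, O9-H9 has made 69% of its change in bond order at the transition state, and O5-H9 has made 68% of its change in bond order. For the two carbon-carbon bonds, C7-C2 has made 51% of its change in bond order, and C4-C2 has made 44% of its change in bond order. Over all four, on average the four forming and breaking bonds stand at 58% of their change in bond order, and the calculation assigns a synchronicity of 0.88 at the transition state. As to where the saddle point lies between the two ends, the blind forecast that the transition state would be late does not hold: the transition state is central.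

The energy remains, and it also needs its convention: energies are given in electronic energy at ωB97M-V/def2-TZVP//B3LYP-D3(BJ)/def2-SVP in the gas phase, unless something else is named, and a barrier is counted from the minimum at the reactant end of the path. The two ends of the path are separated by a reaction energy in electronic energy between the minima at the two ends of the path at ωB97M-V/def2-TZVP//B3LYP-D3(BJ)/def2-SVP in the gas phase that comes to 17.9 kcal/mol. The climb to the saddle point comes out as a barrier of 74.5 kcal/mol in electronic energy above the minimum at the reactant end of the path at ωB97M-V/def2-TZVP//B3LYP-D3(BJ)/def2-SVP in the gas phase. Against that value, the blind forecast of 52.0 kcal/mol for the barrier in electronic energy above the minimum at the reactant end of the path at ωB97M-V/def2-TZVP//B3LYP-D3(BJ)/def2-SVP in the gas phase was 22.5 kcal/mol too low.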